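How high is the wall between the two ends of this reaction, and where along the way does its top stand? On the board we have `Fc1ccccc1C[S@@H+:5][SiH2-:4]>>Fc1ccccc1C[S:5][SiH3:4]`. The step drawn here, read from left to right, is a shift of a hydrogen from sulfur to silicon in the Lewis adduct of a silylene with a single thiol molecule, the second half of the insertion into the S-H bond, computed in the gas phase.

Let us read the left side slowly. S5 carries a positive formal charge and holds H5, Si4 and a methylene group that leads to the fluorinated benzene ring. Si4 carries a negative formal charge and two further hydrogens. On the right both formal charges are gone, Si4 holds three hydrogens, and S5 holds none. So Si4-H5 forms and S5-H5 breaks, while Si4 and S5 stay joined as drawn.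

By bond order is meant the Wiberg bond order in the IAO basis, by charge the IAO charge, at B3LYP-D3(BJ)/def2-SVP. With that agreed, what do we ask of the saddle point? How long are the two bonds there, how far has each come, and which way has charge moved?

We start from S5-H5 at 1.35 Å at the reactant end of the path. The optimised saddle point shows Si4-H5 at 1.66 Å and S5-H5 at 1.63 Å at the transition state, and the path ends with Si4-H5 at 1.49 Å at the product end of the path.

Now the bond orders. The saddle point has an Si4-H5 bond order of 0.54 at the transition state and an S5-H5 bond order of 0.43. The link between the two heavy atoms shows an Si4-S5 bond order of 0.77. Si4-H5 has made 58% of its change in bond order, and S5-H5 has made 58% of its change in bond order. Si4-H5 and S5-H5 are about equally far along at the transition state. This is a central transition state, and along the path the bonds change in one stage.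

What about the charges? The reactant carries -0.06 e on Si4 at the reactant end of the path and 0.21 e on S5. The saddle point carries 0.18 e on Si4 at the transition state and -0.03 e on S5. The migrating atom itself goes with 0.10 e on H5 at the reactant end of the path and 0.06 e on H5 at the transition state.

Back to our opening question, the height of the wall. Energies are given in free energy (harmonic, 1 atm) at PBE0-D3(BJ)/def2-TZVP//B3LYP-D3(BJ)/def2-SVP in the gas phase and a barrier is counted from the reactant at its lowest located minimum, unless something else is named. The calculation gives a barrier of 16.2 kcal/mol above the reactant at its lowest located minimum, in free energy (harmonic, 1 atm) at PBE0-D3(BJ)/def2-TZVP//B3LYP-D3(BJ)/def2-SVP in the gas phase. And where does the step end? It ends with a -42.0 kcal/mol reaction energy between the reactant and the product, each at its lowest located minimum, in free energy (harmonic, 1 atm) at PBE0-D3(BJ)/def2-TZVP//B3LYP-D3(BJ)/def2-SVP in the gas phase.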